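Start with the groups on the reacting atoms in this drawing: `Fc1cccc(/[CH:1]=[S+:5]/[O-:8])c1.FC(F)(F)[C:4]#[CH:3]>>Fc1cccc([C@@H:1]2[S:5][O:8][C:4](C(F)(F)F)=[CH:3]2)c1`. You see C1 carrying one hydrogen and a benzene ring with a fluorine in the meta position. S5 stands between C1 and O8, with a formal plus on S5 and a formal minus on O8. On the other molecule, C3 is the end that carries hydrogen, and C4 carries the trifluoromethyl group. Which bonds must change? C1-C3 forms, O8-C4 forms, C1-S5 drops to a single bond, and C3-C4 drops to a double bond. The product holds a five-membered ring with sulfur and oxygen as neighbours.

The step drawn here, read from left to right, is a 1,3-dipolar cycloaddition of a sulfine (a thiocarbonyl oxide) to an alkyne.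

What height would you give that step from the structures alone? The forecaster reasoned that an alkyne would lack the flexibility to distort. It reasoned that the sulfine would also have to bend at sulfur. It expected a barrier somewhat above that of a cycloaddition to an activated alkene. And the energy released? The forecaster reasoned that two sigma bonds would form at the cost of the alkyne's pi bond and the carbon-sulfur pi character of the sulfine. It judged the product's sulfur-oxygen single bond to be weak. It expected a gain smaller than for an all-carbon cycloaddition, with the step still exothermic.

Now to the calculation. Unless something else is named, an energy here is an electronic energy at ωB97M-V/def2-TZVP on geometries from B3LYP-D3(BJ)/def2-SVP in the gas phase, and a barrier is counted from the separated molecules. How high is the climb on that footing? The calculation gives a barrier of 17.2 kcal/mol in electronic energy above the separated molecules at ωB97M-V/def2-TZVP//B3LYP-D3(BJ)/def2-SVP in the gas phase. The blind forecast of 20.0 kcal/mol for the barrier in electronic energy above the separated molecules at ωB97M-V/def2-TZVP//B3LYP-D3(BJ)/def2-SVP in the gas phase came out 2.8 kcal/mol too high.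

Is that the one number for this saddle point? Go through the kinds of energy in turn. With zero-point energy you get a barrier of 18.1 kcal/mol in electronic energy with zero-point energy above the separated molecules at ωB97M-V/def2-TZVP//B3LYP-D3(BJ)/def2-SVP in the gas phase. Then comes the enthalpy. The enthalpy of activation is the difference in enthalpy between the saddle point and the starting molecules. Here you find a barrier of 17.6 kcal/mol in enthalpy above the separated molecules at ωB97M-V/def2-TZVP//B3LYP-D3(BJ)/def2-SVP in the gas phase. And free energy? The harmonic treatment yields a barrier of 30.5 kcal/mol in free energy (harmonic, 1 atm) above the separated molecules at ωB97M-V/def2-TZVP//B3LYP-D3(BJ)/def2-SVP in the gas phase. Treat the low modes after Grimme and you have a barrier of 31.5 kcal/mol in free energy (low modes after Grimme, 1 atm) above the separated molecules at ωB97M-V/def2-TZVP//B3LYP-D3(BJ)/def2-SVP in the gas phase. Now change the standard state. The harmonic treatment then yields a barrier of 28.6 kcal/mol in free energy (harmonic, 1 M) above the separated molecules at ωB97M-V/def2-TZVP//B3LYP-D3(BJ)/def2-SVP in the gas phase, and the Grimme treatment a barrier of 29.6 kcal/mol in free energy (low modes after Grimme, 1 M) above the separated molecules at ωB97M-V/def2-TZVP//B3LYP-D3(BJ)/def2-SVP in the gas phase.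

Keep the geometries fixed now and vary the method. The barrier in electronic energy above the separated molecules in the gas phase, always with the saddle point and the minima on both sides as optimised at B3LYP-D3(BJ)/def2-SVP, comes to 8.4 kcal/mol at B3LYP-D3(BJ)/def2-SVP, 15.1 kcal/mol at B3LYP/6-31G(d), 15.9 kcal/mol at B3LYP-D3(BJ)/def2-TZVP, 12.2 kcal/mol at M06-2X/6-311+G(d,p) and 17.2 kcal/mol at ωB97M-V/def2-TZVP. Set against the level of the geometry itself, going from B3LYP-D3(BJ)/def2-SVP to B3LYP/6-31G(d)//B3LYP-D3(BJ)/def2-SVP, in electronic energy in the gas phase, raises the barrier, counted from the separated molecules, by 6.7 kcal/mol. Next, going from B3LYP-D3(BJ)/def2-SVP to B3LYP-D3(BJ)/def2-TZVP//B3LYP-D3(BJ)/def2-SVP, in electronic energy in the gas phase, raises the barrier, counted from the separated molecules, by 7.5 kcal/mol. And going from B3LYP-D3(BJ)/def2-SVP to M06-2X/6-311+G(d,p)//B3LYP-D3(BJ)/def2-SVP, in electronic energy in the gas phase, raises the barrier, counted from the separated molecules, by 3.8 kcal/mol.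

Where does the step lead? The path ends in a -53.7 kcal/mol reaction energy in electronic energy between the minima at the two ends of the path at ωB97M-V/def2-TZVP//B3LYP-D3(BJ)/def2-SVP in the gas phase. The path also shows a -61.2 kcal/mol reaction energy in electronic energy between the minima at the two ends of the path at B3LYP-D3(BJ)/def2-SVP in the gas phase. The step carries a -56.2 kcal/mol reaction energy in electronic energy between the separate, relaxed molecules of the two sides at ωB97M-V/def2-TZVP//B3LYP-D3(BJ)/def2-SVP in the gas phase. The blind forecast of -30.0 kcal/mol for the reaction energy in electronic energy between the separate, relaxed molecules of the two sides at ωB97M-V/def2-TZVP//B3LYP-D3(BJ)/def2-SVP in the gas phase came out 26.2 kcal/mol too high.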